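`C[C:6](C)=[S+:7][O-:8].CC/[CH:9]=[CH:2]/C=O>>CC[C@H:9]1[C:6](C)(C)[S:7][O:8][C@@H:2]1C=O`

`C[C:6](C)=[S+:7][O-:8].CO/[CH:9]=[CH:2]/C=O>>CO[C@@H:9]1[C:6](C)(C)[S:7][O:8][C@H:2]1C=O`

Each of the two reactions drawn here, read from left to right, is a 1,3-dipolar cycloaddition of a sulfine (a thiocarbonyl oxide) to an alkene.

The ethyl member and the methoxy member share one sulfine, `C[C:6](C)=[S+:7][O-:8]`, and the same five reacting atoms. In this sulfine, C6 bears two methyl groups and is double-bonded to S7, which carries a formal positive charge. S7 is singly bonded to O8, which carries the formal negative charge. The partner in each reaction is an open-chain alkene with a double bond between C9 and C2 and a formyl group on C2. In both reactions two bonds form, C6-C9 and O8-C2. C6-S7 drops to a single bond, and so does C9-C2; as drawn, no bond breaks outright. The one group that is changed stands on C9: an ethyl group, attached through carbon, in the ethyl member, and a methoxy group, attached through oxygen, in the methoxy member. C9 is itself a reacting atom, and it gains a bond to C6. Each product is a neutral ring of five atoms with no formal charges, running from C6 through S7, O8, C2 and C9 back to C6, with sulfur and oxygen adjacent.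

Both members' barriers are counted from the separated molecules; the energies in both media rest on the geometries optimised in the gas phase; at 1.0 kcal/mol or less a gap counts as too close to call; all barriers here are electronic energies from one level, B3LYP-D3(BJ)/def2-SVP.

The ethyl member comes to a barrier of 12.3 kcal/mol in the gas phase, the methoxy member to one of 16.9 kcal/mol; the gap is 4.6 kcal/mol, and the lower barrier is the ethyl member's.

In a conductor-like polarizable continuum model of acetonitrile the barrier is 16.1 kcal/mol for the ethyl member and 22.1 kcal/mol for the methoxy member: the ethyl member has the lower one, by 6.0 kcal/mol.

From the gas phase to the conductor-like model of acetonitrile the ethyl member's barrier moves by +3.8 kcal/mol and the methoxy member's by +5.2 kcal/mol; with its sign, as the methoxy member's barrier less the ethyl member's, the gap reads +4.6 kcal/mol and then +6.0 kcal/mol: a move of 1.4 kcal/mol.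

Over 436 counted pairs, made of 356 reactions of this class, the same change of medium moves a barrier by 2.2 kcal/mol in the median and a pair's gap by 0.7 kcal/mol, sizes without sign; eight of ten gaps move by 1.1 kcal/mol or less; where the gap is called in the gas phase, in 297 pairs, the order holds in the conductor-like model of acetonitrile in 252, turns in none and is too close to call in 45; the count holds this pair too.

Should a further pair of this class come up, the estimate of the gap in the conductor-like model of acetonitrile is the gap in the gas phase, to within 1.1 kcal/mol in eight cases of ten; the barriers themselves move at least twice as far: 2.2 kcal/mol in the median against 0.7 kcal/mol; these numbers leave aside how near the continuum model comes to the truth.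

This pair's own move of the gap, 1.4 kcal/mol, lies beyond the 1.1 kcal/mol of eight in ten; the ethyl member has the lower barrier in the gas phase and in the conductor-like model of acetonitrile alike: the order holds.

How often such an estimate holds was counted on some computed cases of the class; for further cases it may hold less often.

Oxidised sulfur needs a larger basis than def2-SVP. The gas-phase barriers are better taken from ωB97M-V/def2-TZVP, which on the same geometries gives 24.4 kcal/mol for the ethyl member and 29.8 kcal/mol for the methoxy member.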